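What sits at the reacting atoms in `COC(=O)[CH:8]=[N+:2]=[N-:1].C[C:5](C1CC1)=[S:4]>>COC(=O)[C@@H:8]1[N:2]=[N:1][C@@:5](C)(C2CC2)[S:4]1`? In the diazo compound `COC(=O)[CH:8]=[N+:2]=[N-:1]`, C8 bears one hydrogen and the ester group, and it is joined to N2, which carries the formal positive charge. The end atom N1 carries the formal negative charge. In the thioketone `C[C:5](C1CC1)=[S:4]`, C5 bears a methyl group and a cyclopropyl group and is double-bonded to S4.

The step drawn here, read from left to right, is a 1,3-dipolar cycloaddition of a diazo compound to a thiocarbonyl group.

Which bonds change, and between which atoms? C8-S4 forms, joining the carbon of the diazo compound to the sulfur. N1-C5 forms, joining the end nitrogen to the thiocarbonyl carbon. C8-N2 drops to a single bond, and S4-C5 drops to a single bond.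

What is new in the product `COC(=O)[C@@H:8]1[N:2]=[N:1][C@@:5](C)(C2CC2)[S:4]1`? It is a neutral five-membered ring containing both new bonds, and the formal charges on N2 and N1 are gone. C8 now bears S4 beside its hydrogen and ester group, and C5 now bears N1 beside its methyl and cyclopropyl groups. Both carbons are stereocentres, each drawn with a defined configuration.

Counted from the separated molecules: electronic energies, gas phase, geometries from B3LYP-D3(BJ)/def2-SVP throughout.

This step's barrier reads 7.8 kcal/mol at B3LYP-D3(BJ)/def2-SVP and 12.1 kcal/mol at ωB97M-V/def2-TZVP, a move by +4.3 kcal/mol. The class's own record, 41 steps computed alike: a median move of +4.2 kcal/mol, eight of ten from +3.2 kcal/mol to +5.0 kcal/mol: this step lies inside that span. What carries over to a next step computed alike is the barrier at B3LYP-D3(BJ)/def2-SVP plus the class's median, with an allowance of 1.0 kcal/mol, as an estimate of the barrier at ωB97M-V/def2-TZVP: of the steps counted, eight of ten or more bear that out. With nothing added this step's barriers at B3LYP-D3(BJ)/def2-SVP and at ωB97M-V/def2-TZVP lie 4.3 kcal/mol apart; once the median is added the distance is 0.1 kcal/mol (the sum: 12.0 kcal/mol): within the allowance. The 41 steps counted include this step.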